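Student: How far is the barrier of a step like this one corrected, and what margin do I keep on a further step?

Tutor: Begin with what sits on the reacting atoms in the drawing: `[CH:4]#[N+:2][CH2-:8].CC(C)[C:1]#[C:7]C>>CC(C)[C:1]1=[C:7](C)[CH2:8][N:2]=[CH:4]1`. The step drawn here, read from left to right, is a 1,3-dipolar cycloaddition of a nitrile ylide to an alkyne. In `[CH:4]#[N+:2][CH2-:8]`, C4 bears one hydrogen, and N2, with its positive charge, joins C4 by a triple bond and C8 by a single bond; C8 is a methylene end with the negative charge. In `C[C:7]#[C:1]C(C)C`, the triple bond runs between C1, bearing the isopropyl group, and C7, bearing a methyl group. C4-C1 forms and C8-C7 forms, and C1-C7 drops to a double bond. The new ring in `C[C:7]1=[C:1](C(C)C)[CH:4]=[N:2][CH2:8]1` has five members, C1, C7, C8, N2 and C4, with a double bond between N2 and C4 and no formal charge. In this class two molecules meet at the saddle point; level, geometries and harmonic frequencies: B3LYP-D3(BJ)/def2-SVP, gas phase; both barriers count from the separated molecules. The energy that vibrations keep at absolute zero, the zero-point energy, differs between starting point and saddle point: that difference is added to the electronic barrier. This step's barrier goes from 9.8 kcal/mol in electronic energy to 11.0 kcal/mol with zero-point energy: by +1.2 kcal/mol. The class is counted over 167 steps: their median correction is +0.9 kcal/mol, and four in five of them fall between +0.5 kcal/mol and +1.2 kcal/mol; the step told here lies at the upper end of that range. Adding 0.9 kcal/mol to the electronic barrier of each of these steps gave the one with zero-point energy to within 0.4 kcal/mol in at least four cases in five: the margin to keep. Checked on this step itself: 10.7 kcal/mol from the rule, 11.0 kcal/mol from the calculation, a distance of 0.3 kcal/mol, inside the margin.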